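`O=[C:1]([CH3:8])[CH2:2][CH:7]=[O:3]`

Take O3-H8, C8-H8 and C1-C2, the bonds to be made and broken in `O=[C:1]([CH3:8])[CH2:2][CH:7]=[O:3]>>O=[C:1]=[CH2:8].[OH:3][CH:7]=[CH2:2]`. The class of this step gathers steps that start from one molecule, drawn from two public data sets and recomputed alike, in each of which, as here, a hydrogen-oxygen bond forms, a carbon-carbon bond breaks, a carbon-hydrogen bond breaks, two carbon-carbon single bonds become double bonds and a carbon-oxygen double bond becomes a single bond. In the steps of one class the same bonds change and the same ones share an atom; the members have at most 10 non-hydrogen atoms.

What is the starting molecule? You have a chain of four carbons with two carbonyl groups on it, a ketone and an aldehyde. C1 is the ketone carbon, and it bears the ketone oxygen, the methyl carbon C8 and the methylene carbon C2. C7 is the aldehyde carbon, with one hydrogen and the oxygen O3. C2 carries two hydrogens and stands between the two carbonyl groups. C8 carries three hydrogens, and H8 is one of them.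

Where does H8 go? It travels from carbon to oxygen: C8-H8 breaks and O3-H8 forms. The chain is cut at C1-C2, which breaks. C8-C1 rises to a double bond, C2-C7 rises to a double bond, and C7-O3 drops to a single bond. What shape do the reacting atoms take at the saddle point? C8, H8, O3, C7, C2 and C1 form a ring of six atoms. And what comes out? Two molecules: ketene, with C8 now bearing two hydrogens, and vinyl alcohol, with a new hydroxyl group at C7.

Gas phase, electronic energies, barriers from the minimum at the reactant end of the path; the geometries come from B3LYP-D3(BJ)/def2-SVP. This step's barrier is 51.1 kcal/mol at B3LYP-D3(BJ)/def2-SVP and 55.7 kcal/mol at ωB97M-V/def2-TZVP: it moves by +4.6 kcal/mol. Over 32 steps of the class, computed alike, that change has a median of +6.4 kcal/mol; its middle eight tenths run from +4.3 kcal/mol to +8.1 kcal/mol: this step lies inside that span. With the median of the class added, the barrier at B3LYP-D3(BJ)/def2-SVP met the one at ωB97M-V/def2-TZVP within 2.1 kcal/mol in eight of ten or more of the counted steps; the same sum and allowance serve for a next step computed alike. With nothing added this step's barrier at B3LYP-D3(BJ)/def2-SVP lies 4.6 kcal/mol from the one at ωB97M-V/def2-TZVP; the class's median brings it to 57.5 kcal/mol, which is 1.8 kcal/mol off: within the allowance. The 32 steps counted include this step.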